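Which way round does the alkyne add across the ketene, and how do the two orientations compare at their transition states?

Let us begin with what the two paths share. Both start from the same pair of molecules, `O=[C:6]=[C:3](F)F` and `FC[C:5]#[CH:4]`. In the ketene, C6 is the carbonyl carbon, double-bonded to C3, and C3 carries the two fluorine atoms. In the alkyne, a triple bond joins C4 and C5: C4 bears a hydrogen and C5 bears the fluoromethyl group. On either path, two new carbon-carbon bonds form. Each product is a four-membered ring that keeps its carbonyl group and holds one carbon-carbon double bond. In each product, C3-C6 has dropped to a single bond and C4-C5 to a double bond.

What differs is which alkyne carbon meets which ketene carbon. On the unsubstituted carbon to carbonyl carbon path, drawn as `O=[C:6]=[C:3](F)F.FC[C:5]#[CH:4]>>O=[C:6]1[C:3](F)(F)[C:5](CF)=[CH:4]1`, C3-C5 forms and C6-C4 forms. The fluoromethyl group ends up on the ring carbon beside C3, in `O=C1C=C(CF)C1(F)F`. On the substituted carbon to carbonyl carbon path, drawn as `O=[C:6]=[C:3](F)F.FC[C:5]#[CH:4]>>O=[C:6]1[C:3](F)(F)[CH:4]=[C:5]1CF`, C3-C4 forms and C6-C5 forms. Here the fluoromethyl group ends up on the ring carbon beside the carbonyl carbon, in `O=C1C(CF)=CC1(F)F`.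

That leaves some open questions. How far has each new bond come at each transition state? How high is each barrier? Can the two paths be told apart at all?

To follow the new bonds we need a measure, and the bond orders are of Wiberg's kind, in the IAO basis, at B3LYP-D3(BJ)/def2-SVP. Start with the path that joins C4 to C6. C3-C5 stands at 10% of its change in bond order at the transition state of the unsubstituted carbon to carbonyl carbon path, and C6-C4 stands at 37% of its change in bond order. Its computed saddle point shows a synchronicity of 0.42 at the transition state of the unsubstituted carbon to carbonyl carbon path.

Now take the path that joins C5 to C6. C3-C4 stands at 11% of its change in bond order at the transition state of the substituted carbon to carbonyl carbon path, and C6-C5 stands at 34% of its change in bond order. This saddle point shows a synchronicity of 0.47 at the transition state of the substituted carbon to carbonyl carbon path.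

With both structures in view, we can turn to energies. For everything that comes now, the level is ωB97M-V/def2-TZVP//B3LYP-D3(BJ)/def2-SVP in the gas phase, the energies are given in electronic energy and a barrier is counted from the separated molecules, unless something else is named. How high are the two barriers? The barrier in electronic energy above the separated molecules at ωB97M-V/def2-TZVP//B3LYP-D3(BJ)/def2-SVP in the gas phase on the unsubstituted carbon to carbonyl carbon path, 10.2 kcal/mol, and that on the substituted carbon to carbonyl carbon path, 9.3 kcal/mol, are about the same.

Can the calculation tell the two paths apart? The barrier in electronic energy above the separated molecules at ωB97M-V/def2-TZVP//B3LYP-D3(BJ)/def2-SVP in the gas phase of the substituted carbon to carbonyl carbon path and that of the unsubstituted carbon to carbonyl carbon path lie 0.9 kcal/mol apart, which counts as about the same. The substituted carbon to carbonyl carbon path and the unsubstituted carbon to carbonyl carbon path lie too close to name a winner.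

Next, look at the two transition states side by side. Where do they stand along the reaction? The transition state is early in both paths, and the mean share of their change in bond order that the two forming bonds have made at the transition state of the unsubstituted carbon to carbonyl carbon path, 23%, and that at the transition state of the substituted carbon to carbonyl carbon path, 22%, are about the same.

Which new bond has come further within each structure? C6-C4 is further along than C3-C5 at the transition state of the unsubstituted carbon to carbonyl carbon path. On the other path, at the transition state of the substituted carbon to carbonyl carbon path, C3-C4 is less advanced than C6-C5.

And what about the two products? The reaction energy in electronic energy between the separate, relaxed molecules of the two sides at ωB97M-V/def2-TZVP//B3LYP-D3(BJ)/def2-SVP in the gas phase on the unsubstituted carbon to carbonyl carbon path, -74.4 kcal/mol, and that on the substituted carbon to carbonyl carbon path, -74.1 kcal/mol, are about the same.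

A second pair of barriers comes from the method behind the geometries, and the barrier in electronic energy above the separated molecules at B3LYP-D3(BJ)/def2-SVP in the gas phase on the unsubstituted carbon to carbonyl carbon path, 4.6 kcal/mol, and that on the substituted carbon to carbonyl carbon path, 4.5 kcal/mol, are about the same.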